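Looking at `Fc1ccc([N:4]=[N+:9]=[N-:5])cc1.C/[CH:1]=[CH:8]\CC#N>>C[C@H:1]1[N:5]=[N:9][N:4](c2ccc(F)cc2)[C@H:8]1CC#N`, the forecaster reasoned that nothing would break outright, and that the cost would lie in bending the azide out of linearity and pyramidalizing the two alkene carbons. The developing bonds should then offset part of that cost.

The step drawn here, read from left to right, is a 1,3-dipolar cycloaddition of an azide to an alkene.

Partner A is `[N-:5]=[N+:9]=[N:4]c1ccc(F)cc1`, which bears N4, N5 and N9, and partner B is `C/[CH:1]=[CH:8]\CC#N`, which bears C1 and C8. Let us read the drawing slowly before going on. N4 carries the fluorophenyl ring, N5 is the bare terminal nitrogen, and N9 stands between them. C1 carries the methyl group and C8 carries the cyanomethyl group. Two bonds form, N4-C8 and N5-C1, and a ring of five atoms closes.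

Now we follow the forecaster's line on the height of the barrier. The forecaster judged the alkene to be essentially unactivated. It reasoned that the cyano group could withdraw only weakly through the chain, since it stood one carbon removed from the double bond. The forecaster concluded that no strong polarization would lower the barrier, and it expected the cost of a plain disubstituted alkene.

Then we come to the two new bonds. The forecaster mistook the bare N5 for the more nucleophilic end, which in an azide is the substituted nitrogen, and reasoned from this that the bond from N5 to C1 should be the shorter one. The lone pair of N4 was thought to be tied up with the aryl ring, so its bond to C8 should be the longer one. The forecaster pictured both bonds as partly formed at the transition state, and it placed that point roughly midway along the path, which it called central.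

Let us turn to the calculation and start with the saddle point on the board. The optimised structure has a single imaginary frequency of 375i cm-1, and along the path the bonds change in one stage.

We want the height of the climb next. Unless something else is named, barriers are counted from the separated molecules and given in electronic energy with zero-point energy, in the gas phase, at B3LYP-D3(BJ)/def2-TZVP//B3LYP-D3(BJ)/def2-SVP. We write down a barrier of 12.3 kcal/mol above the separated molecules, in electronic energy at B3LYP-D3(BJ)/def2-SVP in the gas phase. Then comes a barrier of 17.6 kcal/mol above the separated molecules, in electronic energy with zero-point energy at B3LYP-D3(BJ)/def2-TZVP//B3LYP-D3(BJ)/def2-SVP in the gas phase. The blind forecast of 22.0 kcal/mol for the barrier in electronic energy with zero-point energy above the separated molecules at B3LYP-D3(BJ)/def2-TZVP//B3LYP-D3(BJ)/def2-SVP in the gas phase came out 4.4 kcal/mol too high.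

What does each partner pay at the saddle point? The electronic distortion energy of partner B at B3LYP-D3(BJ)/def2-SVP in the gas phase, 9.1 kcal/mol, is smaller than that of partner A, 23.1 kcal/mol. Next to that we set an electronic interaction energy of -20.0 kcal/mol between the two distorted partners at the transition state at B3LYP-D3(BJ)/def2-SVP in the gas phase. And what of the frontier orbitals of the two partners? The gap from the HOMO of partner A to the LUMO of partner B at B3LYP-D3(BJ)/def2-SVP, 6.2 eV, and the gap from the HOMO of partner B to the LUMO of partner A at B3LYP-D3(BJ)/def2-SVP, 6.2 eV, are about the same. For the whole step we note a reaction energy that comes to -17.8 kcal/mol between the separate, relaxed molecules of the two sides, in electronic energy with zero-point energy at B3LYP-D3(BJ)/def2-TZVP//B3LYP-D3(BJ)/def2-SVP in the gas phase.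

Back on the board, we take the new bonds one at a time. The optimised geometry has N4-C8 at 2.18 Å at the transition state. The forecast of 2.32 Å for N4-C8 came out 0.14 Å too long, which counts as a hit. For the other new bond, the same geometry has N5-C1 at 2.08 Å. The forecast of 2.08 Å for N5-C1 came out exactly right, which counts as a hit.

How far along the path does this point stand? By bond order is meant the Wiberg bond order in the IAO basis, by charge the IAO charge, at B3LYP-D3(BJ)/def2-SVP. The saddle point carries N4-C8 with a bond order of 0.31 at the transition state and N5-C1 with a bond order of 0.39. Taking the pair, the two forming bonds have made 36% of their change in bond order on average. To these we add a synchronicity of 0.89 at the transition state. The blind forecast that the transition state would be central does not hold: the transition state is early. On the same geometries the more reliable ωB97M-V/def2-TZVP gives this step a reaction energy of -27.6 kcal/mol with zero-point energy.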